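In `[N-:8]=[N+:4]=[N:7][C:3](=O)[CH2:2]C1CCCC1` the carbonyl carbon C3 has three neighbours: its oxygen, the azide group through N7, and the methylene carbon C2. C2 in turn bears a cyclopentyl ring, a carbocycle of five atoms. The azide chain runs on from N7 through N4 to N8, and the ring hangs on the far side of C3, at C2.

What has to change to get from this structure to the products? C2-C3 breaks and N7-N4 breaks. C2-N7 forms, so C2 moves from C3 to N7. C3-N7 rises to a double bond, and the organic product is `O=C=NCC1CCCC1`. The atoms N4 and N8 leave as `N#N`. As drawn, from left to right, this step is a Curtius rearrangement.

Where does the energy of this step stand, and how far does the number differ from one level to another? Both questions are open, and the structures alone settle neither of them. The saddle point and the minima on both sides of it were optimised at B3LYP-D3(BJ)/def2-SVP, and every other level here is a single point on those geometries. The level is B3LYP-D3(BJ)/def2-SVP in the gas phase and the energies are given in electronic energy, unless something else is named; a barrier is counted from the minimum at the reactant end of the path.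

How high is the barrier at the level that found the geometries? The calculation gives a barrier of 35.7 kcal/mol in electronic energy above the minimum at the reactant end of the path at B3LYP-D3(BJ)/def2-SVP in the gas phase. And what separates the two ends of the path? This step comes with a -46.0 kcal/mol reaction energy in electronic energy between the minima at the two ends of the path at B3LYP-D3(BJ)/def2-SVP in the gas phase.

What does B3LYP/6-31G(d) make of the same structures? On those geometries the result is a barrier of 31.1 kcal/mol in electronic energy above the minimum at the reactant end of the path at B3LYP/6-31G(d)//B3LYP-D3(BJ)/def2-SVP in the gas phase. For the two ends of the path the result is a -47.0 kcal/mol reaction energy in electronic energy between the minima at the two ends of the path at B3LYP/6-31G(d)//B3LYP-D3(BJ)/def2-SVP in the gas phase. How large is the shift in the barrier, and in which direction? Set against B3LYP-D3(BJ)/def2-SVP, B3LYP/6-31G(d)//B3LYP-D3(BJ)/def2-SVP lowers the barrier, counted from the minimum at the reactant end of the path, by 4.6 kcal/mol, both in electronic energy in the gas phase.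

And what does PBE0-D3(BJ)/def2-SVP make of the same structures? On those geometries the calculation returns a barrier of 41.0 kcal/mol in electronic energy above the minimum at the reactant end of the path at PBE0-D3(BJ)/def2-SVP//B3LYP-D3(BJ)/def2-SVP in the gas phase. The two ends of the path are separated by a -41.4 kcal/mol reaction energy in electronic energy between the minima at the two ends of the path at PBE0-D3(BJ)/def2-SVP//B3LYP-D3(BJ)/def2-SVP in the gas phase. And the shift in the barrier? Set against B3LYP-D3(BJ)/def2-SVP, PBE0-D3(BJ)/def2-SVP//B3LYP-D3(BJ)/def2-SVP raises the barrier, counted from the minimum at the reactant end of the path, by 5.3 kcal/mol, both in electronic energy in the gas phase. Outside that comparison, ωB97M-V/def2-TZVP, which benchmarks usually find more accurate, gives this step a barrier of 27.4 kcal/mol and a reaction energy of -53.8 kcal/mol on the same geometries.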